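The ring of `C[C@@H:5]1[O:7][CH:9]=[C:2]1c1ccc([N+](=O)[O-])cc1` has four atoms, one oxygen and three carbons. A methyl group sits on C5, the saturated ring carbon next to O7, and a nitrophenyl group sits on C2, one end of the ring double bond, while C9, the other end, carries only hydrogen. The step as drawn is `C[C@@H:5]1[O:7][CH:9]=[C:2]1c1ccc([N+](=O)[O-])cc1>>C/[CH:5]=[C:2](/c1ccc([N+](=O)[O-])cc1)[CH:9]=[O:7]`. As drawn, from left to right, this step is a four-electron ring opening of a 2H-oxete. O7-C5 breaks, and the ring opens. O7-C9 rises to a double bond, C2-C5 rises to a double bond, and C9-C2 drops to a single bond. In the product, C2 holds both the nitrophenyl group and a formyl group, and C5 keeps its methyl group.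

In what follows, the charges are IAO charges and the bond orders are of Wiberg's kind, in the IAO basis, at B3LYP-D3(BJ)/def2-SVP. How far has the breaking bond stretched at the transition state, and how far have the other three bonds moved? Which end of the breaking bond takes on electrons? Where between the two ends of the path does the saddle point lie?

The optimised structures have O7-C5 at 1.49 Å at the reactant end of the path and O7-C5 at 2.06 Å at the transition state. The saddle point also carries a bond order of 0.45 for O7-C5, and O7-C5 has covered 54% of the way to its product bond order. The other three bonds stand at a bond order of 1.46 for O7-C9, a bond order of 1.20 for C2-C5 and a bond order of 1.37 for C9-C2.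

For the two ends of the breaking bond, the ring has a charge of -0.35 e on O7 at the reactant end of the path and a charge of 0.12 e on C5. The saddle point has a charge of -0.41 e on O7 at the transition state and a charge of 0.12 e on C5. As for its position, the transition state is central, and the path runs in one stage.

That leaves the height of the climb and the end of the step. For both, what follows is electronic energy at M06-2X/def2-TZVP on geometries from B3LYP-D3(BJ)/def2-SVP in the gas phase wherever nothing else is named, with each barrier counted from the minimum at the reactant end of the path. The calculation gives a 33.9 kcal/mol barrier in electronic energy above the minimum at the reactant end of the path at M06-2X/def2-TZVP//B3LYP-D3(BJ)/def2-SVP in the gas phase. The step closes with a reaction energy of -17.3 kcal/mol in electronic energy between the minima at the two ends of the path at M06-2X/def2-TZVP//B3LYP-D3(BJ)/def2-SVP in the gas phase.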